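`C[C@@:8]1(c2ccccc2F)[CH:1]=[CH:7][O:9]1`

Start with C8, the ring carbon that carries the substituents: a methyl group and a phenyl ring with a fluorine on the ring carbon next to the point of attachment. Its two ring bonds run to C1 and to O9, giving C8 four different neighbours, and the drawing fixes one mirror form of the compound, `C[C@@:8]1(c2ccccc2F)[CH:1]=[CH:7][O:9]1`. Next to it, C1 holds one hydrogen and is joined by the ring's double bond to C7, which also holds one hydrogen. O9 links C7 back to C8. The ring of the reactant has four atoms, one of them oxygen.

The change as drawn is `C[C@@:8]1(c2ccccc2F)[CH:1]=[CH:7][O:9]1>>C/[C:8](c1ccccc1F)=[CH:1]/[CH:7]=[O:9]`. O9-C8 breaks, and the ring opens there. No new pair of atoms is joined, and the four atoms stay linked as an open chain running C8, C1, C7, O9. Along that chain the double bonds move. O9-C7 rises to a double bond. C7-C1 drops to a single bond. C1-C8 rises to a double bond.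

The product, `C/[C:8](=[CH:1]/[CH:7]=[O:9])c1ccccc1F`, is an open-chain unsaturated aldehyde. O9 is now the carbonyl oxygen, bound to C7 alone, and the hydrogen on C7 is the aldehyde hydrogen. C1 keeps its hydrogen and stands as the alkene carbon between the carbonyl carbon and C8. The methyl group and the fluorinated ring both stay on C8, which is now the other alkene carbon and has stopped being a stereocentre. As drawn, the fluorinated ring lies on the same side of the alkene as C7, and the methyl group lies on the opposite side.

As drawn, this reaction is a four-electron ring opening of a 2H-oxete; a card of that class is counted over 30 such reactions that we have computed ourselves, each with a path that joins its two ends; all of them have an aryl or hetaryl group as their varied group. A barrier counts from the minimum at the reactant end of the path; all energies are electronic, at ωB97M-V/def2-TZVP//B3LYP-D3(BJ)/def2-SVP in the gas phase. The card's median barrier is 29.4 kcal/mol, and eight of ten of its barriers lie between 26.4 kcal/mol and 31.3 kcal/mol. As an estimate for a member left out, the median of the others has a mean absolute error of 1.8 kcal/mol; for 53% of the members it lies within two kcal/mol. Made without this reaction, the estimate is 29.3 kcal/mol. Calculated, the barrier is 30.9 kcal/mol. Among the card's barriers this one lies inside the span that holds eight of ten. At 1.6 kcal/mol too low, the estimate's miss is about as large as the card's mean error of 1.8 kcal/mol. At the saddle point, for O9-C8 eight of ten of the card's reactions have 2.04 Å to 2.08 Å, the card estimates 2.06 Å, and the calculation gives 2.06 Å. The saddle point is central, judged by how far the bond changes have come.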